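How high does the barrier lie? I turn to the drawing. `[C:6](=[O:8])([NH:5][c:7]1c([O:2]Cc2cc(c(cc2)Cl)Cl)ccc[cH:9]1)[c:1]1ccc[o:3]1` C6 carries O8 and, through C1, the furan ring, whose oxygen is O3. N5 carries H5 and, through C7, a benzene ring. The ring carbon beside C7 holds the ether oxygen O2, and a chlorinated benzyl group hangs from O2. C6-N5 is the moving part. No bond forms or breaks: this is a rotation about the carbon-nitrogen bond of an N-aryl amide. I take my numbers from a single source. OrbMol v2 (a neural network potential) supplied both energies and geometries.

The forecaster held that C6-N5 had partial double character, with the lone pair on N5 feeding into the carbonyl, and that turning it had to cost a real barrier. That barrier looked smaller than in a simple alkyl amide, because the aryl ring competed for the pair and the furan ring donated into the carbonyl. The start, with H5 beside O8, seemed the less favoured form, since the aryl ring lay on the furan's side and the crowding forced a group out of plane at a cost in conjugation. The end seemed clearly lower, as C7 lay beside O8, the ring could come into line with the amide, and the hydrogen on C9 could touch O8. H5, pointing away from O8, could also sit between O2 and O3 and gain weak contacts with both, which enlarged the usual preference for the ordinary form. The forecaster therefore took a typical barrier from the favoured form, subtracted that gain, and let the strain of the start trim the climb further. At the saddle, the forecaster reasoned, the lone pair on N5 left the carbonyl, N5 pyramidalized and the axis stretched.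

Now the calculation. At the start H5 stands on the side of O8, and at the end C7 does. The dihedral angle O8-C6-N5-H5 passes from about 10° at the start to 68° at the saddle point and to about 180° at the end. The torsion angle O8-C6-N5-C7 passes from about -160° through -63° at the saddle to about 10°. I turn to the energy. Numbers mean gas-phase electronic energy, counted from the first minimum. I find a climb of 10.4 kcal/mol to the saddle point. The path was traced from a single initial conformer. The end lies 6.2 kcal/mol below the start. I also read a return barrier of 16.6 kcal/mol.

I look at the bonds. C6-N5 is 1.44 Å at the transition state, against 1.37 Å at the start and 1.36 Å at the end. The sum of the three bond angles at N5 reads about 340° at the saddle, against 359° at the start and 359° at the end. At the start C6-C1 is 1.48 Å, at the saddle point 1.46 Å, at the end 1.48 Å. At the saddle point H5 and C7 straddle the carbonyl plane and lean toward O8. The contacts of H5 come next. H5···O2 is 2.5 Å at the start, 2.2 Å in the transition state and 3.3 Å at the end. The forecaster's guess that H5 would gain a contact with O2 at the end does not hold on this path. At the start the distance H5···O3 is 3.8 Å, at the saddle point 3.4 Å, at the end 2.3 Å. The group joined through N5-C7 turns as well. The departure from flat about N5-C7 reads about 35° in the transition structure, against about 35° at the start and about 60° at the end. The guess that the aryl ring would come into line with the amide at the end does not hold on this path. I note the limits of the search. Only one of the two paths over the top was calculated. I note the origin of the numbers too. The potential mimics ωB97M-V in def2-TZVPD.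

Now I hold the forecast against all this. For the barrier the forecast was 11.5 kcal/mol, 1.1 kcal/mol too high. On the end minus the start the forecaster named -7.0 kcal/mol, which is 0.8 kcal/mol too low. The forecast of 1.44 Å for the axis at the saddle point met the computed value.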